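In `CCC[C:7]1=[CH:9]CCC[C@H:4]1[N:8]=[N+:6]=[N-:5]>>CCC[C:7]1=[CH:4]CCC[C@@H:9]1[N:5]=[N+:6]=[N-:8]`, N5-C9 has to form and N8-C4 has to break. The step drawn here, read from left to right, is a [3,3]-sigmatropic shift of an allylic azide (Winstein rearrangement). The two sides of this step are mirror images of one molecule, which a drawing without stereo marks does not show: the step is degenerate.

The molecule on the left is a six-membered carbon ring with one ring double bond, C7-C9. C7 carries a propyl chain and no hydrogen, and C9 carries one hydrogen. On the other side of C7 stands C4, which bears one hydrogen and the azide group, and three methylene groups link C4 to C9 to close the ring. The azide is a chain of three nitrogens: N8 sits on C4, N6 in the middle carries the positive charge, and N5 at the free end carries the negative charge. The molecule on the right is an azide too. There C9 bears one hydrogen and the azide group, bound through N5, which has no formal charge, while C4 bears one hydrogen and no nitrogen. N8 is now the free end of the chain, with the negative charge. C7-C9 drops to a single bond, and C4-C7 rises to a double bond. The stereo mark stands on C4 in the reactant and on C9 in the product.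

The energies are electronic, in the gas phase; by reaction energy is meant the difference between the reactant and the product, each at its lowest located minimum; one set of geometries, optimised at B3LYP-D3(BJ)/def2-SVP, serves both levels. For this step the calculation gives a reaction energy of 0.1 kcal/mol at M06-2X/def2-TZVP and of -0.1 kcal/mol at ωB97M-V/def2-TZVP; that is a shift of -0.2 kcal/mol; so the reaction energy changes sign with the level. Within the class, over 108 counted steps, the median shift is -0.7 kcal/mol and eight of ten fall between -1.0 kcal/mol and -0.1 kcal/mol; not among those counted, this step lies inside that span. On a further step of the class, take 0.7 kcal/mol off its reaction energy at M06-2X/def2-TZVP to estimate the one at ωB97M-V/def2-TZVP, give or take 0.6 kcal/mol, that span's farthest reach from its median; the margin is on the shift between the two levels alone, not on how accurate either level is. Worked on this step, 0.1 kcal/mol less 0.7 kcal/mol makes -0.6 kcal/mol, where ωB97M-V/def2-TZVP gives -0.1 kcal/mol, 0.5 kcal/mol away, inside the margin.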